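Let us start with the ring of atoms in which the bonds change, and to see it we write the reaction as drawn: `FC(F)(F)/[CH:6]=[CH:1]/[CH:2]=[CH2:7].c1cc(C[CH:4]=[O:9])ccn1>>FC(F)(F)[C@H:6]1[CH:1]=[CH:2][CH2:7][C@H:4](Cc2ccncc2)[O:9]1`. At the saddle point the reacting atoms C6, C1, C2, C7, C4 and O9 form a ring, and the shape is exo. As drawn, from left to right, this step is a hetero-Diels-Alder reaction of a diene with a heterodienophile.

Now we go round the board. C6 bears the trifluoromethyl group, and C4 bears a methylene group joined to the pyridine ring. C7-C4 forms, and C6-O9 forms. C2-C1 rises to a double bond. C1-C6 drops to a single bond, C7-C2 drops to a single bond, and C4-O9 drops to a single bond.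

Our structures, the saddle point and the minima on both sides, are optimised at B3LYP-D3(BJ)/def2-SVP in gas phase. Every other level we discuss is a single point on those structures. For the numbers, unless something else is named, an energy here is an electronic energy at B3LYP-D3(BJ)/def2-SVP in the gas phase and a barrier is counted from the separated molecules.

What happens to the barrier when we change the level on these structures? Which way does it go, and by how much?

Two other levels share the basis set of the geometry's own level, and we take them in turn. From B3LYP-D3(BJ)/def2-SVP to B3LYP/def2-SVP//B3LYP-D3(BJ)/def2-SVP the barrier, counted from the separated molecules, rises by 10.8 kcal/mol; both barriers are in electronic energy in the gas phase. From B3LYP-D3(BJ)/def2-SVP to PBE0-D3(BJ)/def2-SVP//B3LYP-D3(BJ)/def2-SVP the barrier, counted from the separated molecules, falls by 1.8 kcal/mol; both barriers are in electronic energy in the gas phase. Two levels with basis sets of their own remain. With the next one, from B3LYP-D3(BJ)/def2-SVP to M06-2X/6-31G(d)//B3LYP-D3(BJ)/def2-SVP the barrier, counted from the separated molecules, rises by 1.6 kcal/mol; both barriers are in electronic energy in the gas phase. And with the remaining one, from B3LYP-D3(BJ)/def2-SVP to ωB97X-D/def2-TZVP//B3LYP-D3(BJ)/def2-SVP the barrier, counted from the separated molecules, rises by 8.1 kcal/mol; both barriers are in electronic energy in the gas phase.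

How high are the barriers themselves? We write them up in the same order of levels. We begin with the geometry's own level and a barrier of 19.0 kcal/mol above the separated molecules, in electronic energy at B3LYP-D3(BJ)/def2-SVP in the gas phase. Beside it we write a barrier of 29.8 kcal/mol above the separated molecules, in electronic energy at B3LYP/def2-SVP//B3LYP-D3(BJ)/def2-SVP in the gas phase. Next comes a barrier of 17.2 kcal/mol above the separated molecules, in electronic energy at PBE0-D3(BJ)/def2-SVP//B3LYP-D3(BJ)/def2-SVP in the gas phase. Then we have a barrier of 20.6 kcal/mol above the separated molecules, in electronic energy at M06-2X/6-31G(d)//B3LYP-D3(BJ)/def2-SVP in the gas phase. The column closes with a barrier of 27.1 kcal/mol above the separated molecules, in electronic energy at ωB97X-D/def2-TZVP//B3LYP-D3(BJ)/def2-SVP in the gas phase.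

And what does each level give for the whole step, from the two molecules to the ring product? We keep the same order on the board. We start from a reaction energy that comes to -29.7 kcal/mol between the separate, relaxed molecules of the two sides, in electronic energy at B3LYP-D3(BJ)/def2-SVP in the gas phase. Beside it stands a reaction energy that comes to -21.8 kcal/mol between the separate, relaxed molecules of the two sides, in electronic energy at B3LYP/def2-SVP//B3LYP-D3(BJ)/def2-SVP in the gas phase. Next comes a reaction energy that comes to -37.9 kcal/mol between the separate, relaxed molecules of the two sides, in electronic energy at PBE0-D3(BJ)/def2-SVP//B3LYP-D3(BJ)/def2-SVP in the gas phase. Then we have a reaction energy that comes to -36.4 kcal/mol between the separate, relaxed molecules of the two sides, in electronic energy at M06-2X/6-31G(d)//B3LYP-D3(BJ)/def2-SVP in the gas phase. The second column closes with a reaction energy that comes to -27.4 kcal/mol between the separate, relaxed molecules of the two sides, in electronic energy at ωB97X-D/def2-TZVP//B3LYP-D3(BJ)/def2-SVP in the gas phase.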